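In `[N-:7]=[N+:5]=[O:4].c1cc([C:1]#[CH:3])ccn1>>c1cc(-[c:1]2[n:7][n:5][o:4][cH:3]2)ccn1`, the bonds to make are O4-C3 and N7-C1; the list of bonds to break is empty. As drawn, from left to right, this step is a 1,3-dipolar cycloaddition of nitrous oxide to an alkyne.

The left side has two molecules. `[N-:7]=[N+:5]=[O:4]` is nitrous oxide, a chain of three atoms, N7, N5 and O4, drawn with two double bonds, a negative charge on N7 and a positive charge on N5. `[CH:3]#[C:1]c1ccncc1` is a pyridine carrying an ethynyl group on the ring carbon opposite the ring nitrogen. That group holds the carbon-carbon triple bond C3-C1: C1 is the carbon attached to the pyridine, and C3 is the end carbon with its hydrogen.

The right side has one molecule, `c1cc(-[c:1]2[cH:3][o:4][n:5][n:7]2)ccn1`. The new bond O4-C3 joins the oxygen end of the chain to the end carbon of the alkyne, and the new bond N7-C1 joins the nitrogen end to the carbon bearing the pyridine. The result is a ring of five atoms, C1, N7, N5, O4 and C3, and the drawn charges on N7 and N5 are gone. In that ring C3-C1, O4-N5 and N5-N7 are drawn as aromatic ring bonds, where the left side has a triple bond and two double bonds.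

A reaction energy here is the product side's energy less the reactant side's, taken between the separate, relaxed molecules of the two sides; the class is one in which two molecules become one; a single level serves throughout, B3LYP-D3(BJ)/def2-SVP in the gas phase, for geometries and harmonic frequencies too. This step's reaction energy is -44.7 kcal/mol in electronic energy and -41.1 kcal/mol with zero-point energy: a correction of +3.6 kcal/mol. The correction is a change in zero-point energy, the energy that every vibration keeps even at absolute zero: two molecules end as one, so free motion has turned into further vibrations, and the product side holds more zero-point energy. Taking every class together, over 22,029 computed steps in which two molecules become one, none larger than 28 non-hydrogen atoms, the middle one of the corrections is +4.5 kcal/mol; four in five stay between +3.4 kcal/mol and +5.6 kcal/mol; a step of an unknown class can go by this: add 4.5 kcal/mol to its electronic reaction energy, give or take 1.1 kcal/mol. That count is mostly of cycloadditions, though, and a whole class of any kind can lie outside its margin. The 56 steps counted for this class have their median correction at +3.5 kcal/mol, and four in five of the corrections lie between +3.2 kcal/mol and +3.9 kcal/mol; the step told here stands inside that range. For a further step of the class: add 3.5 kcal/mol to its electronic reaction energy to obtain the one with zero-point energy; margin 0.4 kcal/mol (how far that range reaches from its median); both margins are on the correction between the two kinds of energy, neither on the level's own error. Worked on this step, the rule by the count of molecules gives -40.2 kcal/mol; computed: -41.1 kcal/mol; 0.9 kcal/mol apart, inside the count's margin of 1.1 kcal/mol. By the class's median, -44.7 kcal/mol plus 3.5 kcal/mol, the estimate for this step is -41.2 kcal/mol: a gap of 0.1 kcal/mol to the computed -41.1 kcal/mol, inside the class's margin of 0.4 kcal/mol; here the class's rule comes nearer.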